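Start with what sits on and around the reacting atoms, as drawn: `C[N+:7]([C-:3](C1CCC1)[CH:5]=[CH2:2])=[CH2:1]>>C[N:7]1[C:3](C2CCC2)=[CH:5][CH2:2][CH2:1]1`.

As drawn, from left to right, this step is a 1,5-electrocyclisation of a C-vinyl azomethine ylide.

On the left, N7 carries a methyl group and a double bond to the methylene end C1, and it bears the formal positive charge. Its other neighbour, C3, bears the formal negative charge, a cyclobutyl group and a vinyl group, whose inner carbon is C5 and whose methylene end is C2. Apart from the cyclobutyl ring, the left-hand molecule is open, with C1 and C2 at the two ends of the chain C1, N7, C3, C5, C2. On the right stands a five-membered ring with one nitrogen in it, a methyl group on that nitrogen and a cyclobutyl group on the ring carbon next to it. The one new bond is C1-C2, which closes the ring between the two methylene ends. No atom leaves, and no link between two atoms is lost outright. N7-C1 drops to a single bond, C5-C2 drops to a single bond, and C3-C5 rises to a double bond. Both formal charges are gone on the right.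

The two levels differ in how the energy is computed, not in the structures: the geometries are those of B3LYP-D3(BJ)/def2-SVP; the comparison is of electronic energies in the gas phase; a reaction energy is the difference between the reactant and the product, each at its lowest located minimum.

From B3LYP-D3(BJ)/def2-SVP to ωB97M-V/def2-TZVP this step's reaction energy goes from -41.9 kcal/mol to -49.3 kcal/mol; that is a shift of -7.4 kcal/mol.

Over 124 counted steps of this class, shifts run from -8.1 kcal/mol to -3.9 kcal/mol in eight cases of ten, with a median of -6.4 kcal/mol; this step, one of those counted, lies inside that span.

With a further step of this class in hand, the reaction energy at ωB97M-V/def2-TZVP is estimated as the one at B3LYP-D3(BJ)/def2-SVP less 6.4 kcal/mol, usually to within 2.5 kcal/mol (how far that span reaches from its median); the margin is on the shift between the two levels alone, not on how accurate either level is.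

Worked on this step, -41.9 kcal/mol less 6.4 kcal/mol makes -48.3 kcal/mol; the calculation at ωB97M-V/def2-TZVP has -49.3 kcal/mol, a gap of 1.0 kcal/mol, inside the margin.

How often such an estimate holds was counted on some computed cases of the class; for further cases it may hold less often.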